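Study notes, one step. What the forecaster could see: the two structures, the bonds that change, the level and the medium. What it could not see: any number from the calculation. So start where it started, with the drawing:

`COC(=O)O[C:9]1=[C:5](C)[N:6](C)[C:3](=[O:7])[C:10]1=[O:8]>>COC(=O)O[C:9](/[C:5](C)=[N:6]/C)=[C:10]=[O:8].[C-:3]#[O+:7]`

As drawn, from left to right, this step is a loss of carbon monoxide from a pyrrole-2,3-dione to an imidoylketene.

Reading the drawing: the reactant has a five-membered ring of N6, C3, C10, C9 and C5. C3 carries O7 as a carbonyl group and C10 carries O8 as a second one, so the two carbonyl carbons sit next to each other. C9 bears the oxygen of the methyl carbonate group, and C5 and N6 each bear a methyl group. C9 and C5 share the ring double bond. Two bonds break, N6-C3 and C3-C10, and both belong to C3. C3 leaves with O7 as carbon monoxide, and C3-O7 rises to a triple bond. What stays is an open chain: N6-C5 rises to a double bond, C10-C9 rises to a double bond, and C9-C5 drops to a single bond.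

The forecaster reasoned that the two breaking bonds should differ. It argued that C3-C10 joins two carbonyl carbons and should be long and weak already in the reactant. The ring nitrogen should help by pushing electron density toward C10 through C5 and C9. The forecaster thought N6-C3 much stronger, as an amide bond with partial double-bond character. From this the forecaster expected a transition state with C3-C10 largely broken and N6-C3 only moderately stretched.

The barrier should be raised by cleaving an amide bond and by giving up delocalisation in the ring. Two new conjugated multiple bonds and a free molecule should pull it back down. The forecaster inferred its figure for the barrier from this balance. The forecaster assumed products roughly comparable in energy to the reactant. It concluded that the transition state should be central, with one bond far along and the other only partly so.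

Now the calculation, starting with C3-C10. The optimised ring has C3-C10 at 1.57 Å at the reactant end of the path, and the optimised saddle point has C3-C10 at 2.44 Å at the transition state. The forecast of 2.10 Å for C3-C10 was 0.34 Å too short.

On the nitrogen side, the computed path runs from N6-C3 at 1.39 Å at the reactant end of the path to N6-C3 at 2.21 Å at the transition state. The forecast of 1.70 Å for N6-C3 was 0.51 Å too short.

Lengths alone are a rough gauge, so on to the electrons. For this part, by bond order is meant the Wiberg bond order in the IAO basis, by charge the IAO charge, at B3LYP-D3(BJ)/def2-SVP. The bond order of C3-C10 at the transition state, 0.15, is smaller than that of N6-C3, 0.25. N6-C3 has covered 78% of the way to its product bond order at the transition state, and C3-C10 has covered 82% of the way to its product bond order. The two breaking bonds have made 80% of their change in bond order on average. C3-C10 and N6-C3 are about equally far along at the transition state, with a synchronicity of 0.97 at the transition state.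

Which leaves the look of the transition state. The blind forecast that the transition state would be central does not hold: the transition state is late. The path runs in two stages through a single transition state, with no minimum between them.

Worth noting the rest of the skeleton at that same point. In the chain that stays, the saddle point has an N6-C5 bond order of 1.74 at the transition state and a C10-C9 bond order of 1.50. Beside these stand a C9-C5 bond order of 1.10 and a C10-O8 bond order of 2.05. The departing unit shows a C3-O7 bond order of 2.37.

Charges, each atom taken at both ends of the comparison. The departing carbon shows a charge of 0.38 e on C3 at the reactant end of the path, then a charge of 0.16 e on C3 at the transition state. The other end of the broken carbon-carbon link shows a charge of 0.29 e on C10 at the reactant end of the path, then a charge of 0.44 e on C10 at the transition state. On the nitrogen the path has a charge of -0.16 e on N6 at the reactant end of the path, then a charge of -0.25 e on N6 at the transition state.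

Last come the energies. Barriers are counted from the reactant at its lowest located minimum; unless something else is named they are given in enthalpy, in the gas phase, at ωB97M-V/def2-TZVP//B3LYP-D3(BJ)/def2-SVP. The whole step comes to a 35.7 kcal/mol reaction energy in enthalpy between the separate, relaxed molecules of the two sides at ωB97M-V/def2-TZVP//B3LYP-D3(BJ)/def2-SVP in the gas phase. At this level the separate products lie higher in enthalpy, relative to the reactant, than the forecaster assumed. The climb to the saddle point comes out as a 45.1 kcal/mol barrier in enthalpy above the reactant at its lowest located minimum at ωB97M-V/def2-TZVP//B3LYP-D3(BJ)/def2-SVP in the gas phase. The blind forecast of 32.0 kcal/mol for the barrier in enthalpy above the reactant at its lowest located minimum at ωB97M-V/def2-TZVP//B3LYP-D3(BJ)/def2-SVP in the gas phase was 13.1 kcal/mol too low.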